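A: Start with what sits where in `CC(C)[C@:7]1(C(F)(F)F)[CH2:4][C:1](=O)[O:8]1`. C7 carries an isopropyl group and a trifluoromethyl group, and it is also bonded to the ring oxygen O8 and to the methylene C4. Next to C4 stands C1, the carbonyl carbon, and C1 closes the ring through O8.

B: So C7 bears no hydrogen, and C4 has two hydrogens and nothing else outside the ring. How big is the ring?

A: The lactone ring has four members.

B: And the step as drawn?

A: The drawn step is `CC(C)[C@:7]1(C(F)(F)F)[CH2:4][C:1](=O)[O:8]1>>CC(C)[C:7](C(F)(F)F)=[CH2:4].O=[C:1]=[O:8]`. The step drawn here, read from left to right, is a loss of carbon dioxide from a beta-lactone ([2+2] cycloreversion to an alkene).

B: Which bonds are involved, and what stays where it was?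

A: C4-C1 breaks and C7-O8 breaks. C4-C7 rises to a double bond, and O8-C1 gains double-bond character. The isopropyl and trifluoromethyl groups stay on C7, and C4 becomes a methylene end of the alkene. C1 leaves with O8 and the carbonyl oxygen as carbon dioxide.

B: What would one expect from the structures alone, with no calculation at hand?

A: The forecaster reasoned that a tertiary C7 would favour a polarized opening, with partial positive charge on C7 and partial negative charge on the carboxylate fragment. It reasoned that C7-O8 should stretch ahead of C4-C1 and that C4-C1 would let go only then.

B: And the two groups on C7? Would they pull the same way?

A: The isopropyl group should help carry that positive charge. The trifluoromethyl group should work against it. The forecaster reasoned that the two would partly cancel, and it expected a barrier below that of a lactone without these groups but above that of one with two donating groups. The forecaster assumed that the methylene C4 would add nothing either way.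

B: Where would the saddle point lie, and how many stages would there be?

A: The forecaster judged that a strong overall pull and a ring that must deform would offset each other. A central transition state should result. It expected a single stage through one saddle, with no intermediate.

B: Then to the calculation. Which conventions apply?

A: Throughout, the level is B3LYP-D3(BJ)/def2-SVP in the gas phase and the energies are given in electronic energy, unless something else is named; a barrier is counted from the minimum at the reactant end of the path. For the bonds, the bond orders are of Wiberg's kind, in the IAO basis and the charges are IAO charges.

B: Follow the two breaking ring bonds up the path. Where do they stand on the way to the top?

A: At 26% of the stretch of the path in which the bonds change the electronic energy at B3LYP-D3(BJ)/def2-SVP in the gas phase is 24.7 kcal/mol above the minimum at the reactant end of the path, with C4-C1 at 1.57 Å (bond order 0.88), C7-O8 at 1.91 Å (0.64).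

B: Now the top of the climb. Where does it lie, and what do the same two bonds look like there?

A: The transition state lies at 56% of the stretch of the path in which the bonds change. At 56% of the stretch of the path in which the bonds change the electronic energy at B3LYP-D3(BJ)/def2-SVP in the gas phase is 39.1 kcal/mol above the minimum at the reactant end of the path, with C4-C1 at 1.80 Å (bond order 0.54), C7-O8 at 2.14 Å (0.20). The point at 56% of that stretch is not the path's end: its energy stands 52.6 kcal/mol above the minimum at the product end of the path. The step has a reaction energy in electronic energy between the minima at the two ends of the path at B3LYP-D3(BJ)/def2-SVP in the gas phase that comes to -13.5 kcal/mol.

B: How high is that saddle point?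

A: The calculation gives a barrier in electronic energy above the minimum at the reactant end of the path at B3LYP-D3(BJ)/def2-SVP in the gas phase that comes to 39.1 kcal/mol. Beside it stands a barrier in electronic energy above the minimum at the reactant end of the path at ωB97M-V/def2-TZVP//B3LYP-D3(BJ)/def2-SVP in the gas phase that comes to 44.4 kcal/mol. The blind forecast of 38.0 kcal/mol for the barrier in electronic energy above the minimum at the reactant end of the path at B3LYP-D3(BJ)/def2-SVP in the gas phase came out 1.1 kcal/mol too low, which counts as a hit.

B: Place it for me on the path: how far along do the bond changes put it?

A: The blind forecast that the transition state would be central does not hold: judged by how far the bond changes have come, the transition state is late. Regarding the profile's shape, the forecast that the path would run in one stage holds: the path runs in one stage.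

B: And do the two ring bonds change together or one after the other?

A: C7-O8 reaches half of its change at 41% of the stretch of the path in which the bonds change, and C4-C1 reaches half of its change at 60% of that stretch. At the transition state, C4-C1 is less advanced than C7-O8. On the sequence, the blind forecast that C7-O8 would change before C4-C1 along the path has the numbers leaning in its favour: they put C7-O8 ahead, though not by enough on every measure for a firm call.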